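`CO[CH2:4][CH2:5]C=O`

Four atoms, C4, C5, H5 and H4, make up the ring at the saddle point of the step `CO[CH2:4][CH2:5]C=O>>CO/[CH:4]=[CH:5]\C=O.[H][H]`. This step is classed by the bonds that change in it: a hydrogen-hydrogen bond forms, two carbon-hydrogen bonds break and a carbon-carbon single bond becomes a double bond; the other members are steps that start from one molecule, taken from two public data sets and computed anew, that share this pattern. Of a structure only the changing bonds, and which of them have an atom in common, decide on membership; 9 non-hydrogen atoms is the largest member's size. The reactant is one open-chain molecule, an aldehyde with a methyl ether in its chain: a two-carbon link carries the methoxy group at one end and the aldehyde carbon at the other. The two carbons of that link are the reacting ones. C4 is the methylene carbon bonded to the ether oxygen, and of its two hydrogens H4 is the one that is lost. C5 is the methylene carbon bonded to the aldehyde carbon, and of its two hydrogens H5 is the one that is lost. The chain of the reactant holds no carbon-carbon double bond, and its one multiple bond is the carbon-oxygen double bond of the aldehyde group. C4-H4 breaks, C5-H5 breaks, and H4-H5 forms as a new bond, which gives a molecule of hydrogen as one product. C4-C5 rises to a double bond in the other product, an unsaturated aldehyde in which C4 bears the ether oxygen and one hydrogen and C5 bears the aldehyde carbon and one hydrogen, with the oxygen and the aldehyde carbon drawn cis across the new double bond. B3LYP-D3(BJ)/def2-SVP for energies, geometries and harmonic frequencies alike, an ideal gas at 298.15 K and 1 atm; in this class one molecule passes through the saddle point, and barriers count from the minimum at the reactant end of the path. A free energy of activation holds more than the electronic barrier: the changes in zero-point energy and thermal enthalpy, and the entropy change times minus the temperature. A correction of -5.6 kcal/mol leads from this step's barrier of 96.8 kcal/mol in electronic energy to 91.2 kcal/mol in free energy. 87 steps counted for the class: a median correction of -6.6 kcal/mol, four in five between -7.8 kcal/mol and -5.6 kcal/mol; this step's correction lies at the upper end of that range. With 6.6 kcal/mol taken off, the electronic barrier met the barrier in free energy within 1.2 kcal/mol in at least four of five counted steps; the same serves for a further step of the class. Here: 96.8 kcal/mol less 6.6 kcal/mol leaves 90.2 kcal/mol, against 91.2 kcal/mol computed: 1.0 kcal/mol apart, inside the margin.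

How often such an estimate holds was counted on some computed cases of the class; for further cases it may hold less often.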